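`Fc1ccccc1/[CH:9]=[CH:5]\[CH2:3][N:2]=[N+:8]=[N-:7]`

An ortho-fluorophenyl group on C9 and an azide group on C3 stand at the two ends of the three-carbon unit in `Fc1ccccc1/[CH:9]=[CH:5]\[CH2:3][N:2]=[N+:8]=[N-:7]>>Fc1ccccc1[C@@H:9]([N:7]=[N+:8]=[N-:2])[CH:5]=[CH2:3]`. As drawn, from left to right, this step is a [3,3]-sigmatropic shift of an allylic azide (Winstein rearrangement). In the reactant, C9 carries the aryl group and one hydrogen and is joined by a double bond to C5, which bears one hydrogen. The aryl group and the methylene carbon C3 stand cis across this double bond. The azide chain runs from C3 through N2 and the central N8, with its formal positive charge, to the terminal N7, with its formal negative charge. N7-C9 forms at the aryl-bearing carbon, and N2-C3 breaks. C5-C9 drops to a single bond, and C3-C5 rises to a double bond. In the product, C3 is the terminal methylene carbon of a vinyl group on C9, and N2 is the terminal azide nitrogen, with the formal negative charge. C9 bears four different substituents: hydrogen, the aryl group, N7 and C5. It is a stereocentre, drawn with one configuration; the reactant has no stereocentre. Every structure stays as optimised in the gas phase; a solvent model changes the energy alone; barriers are heights above the reactant at its lowest located minimum; barriers are told in electronic energy, at B3LYP-D3(BJ)/def2-SVP. The barrier of this step is 27.9 kcal/mol in the gas phase, 27.1 kcal/mol in a conductor-like polarizable continuum model of toluene: the change of medium shifts the barrier by -0.8 kcal/mol. Across the 140 steps counted in this class, this change of medium moves the barrier by -0.9 kcal/mol in the median; -1.4 kcal/mol to -0.4 kcal/mol covers eight of ten steps; this step, itself counted, lies within that span. Turning to a further step of this class, the class's rule gives that step's barrier in the conductor-like model of toluene as the one in the gas phase less 0.9 kcal/mol, the margin being 0.5 kcal/mol (so far does the span reach from its median); such a margin leaves the continuum model's own error aside; the margin of this class is larger than half of its median shift (0.5 kcal/mol against 0.9 kcal/mol): in eight of ten counted steps the barrier shifts the same way, by -1.4 kcal/mol at one end and -0.4 kcal/mol at the other. Taking this step as the case, 27.9 kcal/mol less 0.9 kcal/mol is 27.0 kcal/mol; the barrier computed in the conductor-like model of toluene is 27.1 kcal/mol, so that 0.1 kcal/mol lies between the two, inside the margin; had nothing been taken off, 0.8 kcal/mol would lie between the two.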